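`COC(=O)c1ccc[n:6][c:5]1[N:9]=[N+:4]=[N-:2]`

A pyridine ring carries an azide group on C5, right beside the ring nitrogen N6, and a methyl ester group on the ring carbon at the other side of C5. The step as drawn is `COC(=O)c1ccc[n:6][c:5]1[N:9]=[N+:4]=[N-:2]>>COC(=O)c1ccc[n:6]2[c:5]1[n:9][n:4][n:2]2`. As drawn, from left to right, this step is an azide-tetrazole ring closure.

On the left stands a single molecule with one six-membered ring. The azide group is an open chain of three nitrogens: N9 is bonded to C5, N4 stands in the middle with a formal plus charge, and N2 is the chain end with a formal minus charge. N6 has two ring neighbours, C5 and a ring carbon bearing a hydrogen, and carries no substituent. On the right stands a single molecule with two fused rings, an isomer of the one on the left. N6-N2 is the new bond, and no bond breaks as drawn. The new bond closes a five-membered ring of C5, N9, N4, N2 and N6, four nitrogens and one carbon, and this ring shares C5 and N6 with the six-membered ring. N6 has three bonded neighbours on this side: C5, the ring carbon and N2. The product is drawn with no formal charges.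

Both levels are run on one set of geometries, from B3LYP-D3(BJ)/def2-SVP; reaction energies are differences between the reactant and the product, each at its lowest located minimum; the energies are electronic, in the gas phase. At B3LYP-D3(BJ)/def2-SVP this step's reaction energy is 0.5 kcal/mol; at ωB97M-V/def2-TZVP it is -5.5 kcal/mol: the reaction energy shifts by -6.0 kcal/mol; the two levels give the reaction energy opposite signs. Among the 401 steps counted for this class, the median shift is -5.7 kcal/mol, with eight of ten between -6.2 kcal/mol and -5.1 kcal/mol; this step is among those counted and lies inside that span. For a further step in this class, the estimate of the reaction energy at ωB97M-V/def2-TZVP is the value at B3LYP-D3(BJ)/def2-SVP less 5.7 kcal/mol, usually to within 0.6 kcal/mol, as far as that span reaches from the median; that margin is on the change of level alone. For this step the rule yields 0.5 kcal/mol less 5.7 kcal/mol, that is -5.2 kcal/mol, against -5.5 kcal/mol at ωB97M-V/def2-TZVP, 0.3 kcal/mol away, inside the margin.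

How often such an estimate holds was counted on some computed cases of the class; for further cases it may hold less often.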